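`O=[C:9]([OH:8])[C:3](O)(O)O`

Draw the two acids side by side. In both, the carboxyl carbon C9 sits on C3, and C3 carries two hydroxyl groups. The remaining group on C3 is the one change: a third hydroxyl in `O=[C:9]([OH:8])[C:3](O)(O)O`, a hydrogen in `O=C(O)C(O)O`. Nothing else differs in the drawing.

Both reactions lose carbon dioxide. H8 leaves O8 and goes to C3, C3-C9 breaks, and C9-O8 rises to a double bond. The reacting atoms C3, C9, O8 and H8 form a ring of four atoms at the transition state. So the varied group sits right on an atom that gains one bond and loses another.

From these structures, the forecaster reasoned that three oxygens on C3 would already weaken the C3-C9 bond in the reactant. It thought that the extra hydroxyl would also help guide H8 toward C3. The forecaster expected the product with three oxygens on one carbon to enjoy stronger delocalisation than the product with two. The forecaster concluded that the hydroxy member would have the lower barrier, with a definite gap between the two members.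

Energies are given in electronic energy at ωB97M-V/def2-TZVP//B3LYP-D3(BJ)/def2-SVP in the gas phase, unless something else is named, and a barrier is counted from the minimum at the reactant end of the path. On the order of the two barriers, the blind forecast that the hydroxy member would have the lower barrier does not hold: the barrier in electronic energy above the minimum at the reactant end of the path at ωB97M-V/def2-TZVP//B3LYP-D3(BJ)/def2-SVP in the gas phase for the hydrogen member, 76.5 kcal/mol, is lower than that for the hydroxy member, 79.1 kcal/mol. As for the size of the difference, the blind forecast of 3.0 kcal/mol for the gap by which the hydroxy member would lie below the other, both barriers taken in electronic energy above the minimum at the reactant end of the path at ωB97M-V/def2-TZVP//B3LYP-D3(BJ)/def2-SVP in the gas phase, came out 5.6 kcal/mol too large. In the calculation, the barrier in electronic energy above the minimum at the reactant end of the path at ωB97M-V/def2-TZVP//B3LYP-D3(BJ)/def2-SVP in the gas phase of the hydroxy member lies 2.6 kcal/mol above that of the hydrogen member.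

Now to the transition states, one bond at a time. The bond orders are of Wiberg's kind, in the IAO basis and the charges are IAO charges, at B3LYP-D3(BJ)/def2-SVP. The varied group stands on C3. The bond to ask about now is C3-C9, the one that breaks at that carbon. Here C3-C9 has made 59% of its change in bond order at the transition state of the hydroxy member, and C3-C9 has made 54% of its change in bond order at the transition state of the hydrogen member.

The new bond on that carbon is C3-H8. Set beside it, at the transition state of the hydroxy member, C3-C9 is further along than C3-H8, and at the transition state of the hydrogen member, C3-C9 is further along than C3-H8.

Then comes O8-H8, the bond that H8 leaves. O8-H8 is further along than C3-H8 at the transition state of the hydroxy member, and at the transition state of the hydrogen member, C3-H8 is less advanced than O8-H8. Within the hydroxy member, the optimised structure also relates the two breaking bonds: at the transition state of the hydroxy member, O8-H8 and C3-C9 are about equally far along.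

Next, the two members side by side at H8 and O8. The two members are about the same in the share of its change in bond order that C3-H8 has made, the share of its change in bond order that O8-H8 has made, the charge on H8 and the charge on O8, all at the transition state.

The two carbons of the breaking bond remain. On the carbon with the varied group, the charge on C3 at the transition state of the hydroxy member, 0.42 e, is more positive than that at the transition state of the hydrogen member, 0.11 e. At the other end of that bond, the charge on C9 at the transition state of the hydroxy member, 0.53 e, is more negative than that at the transition state of the hydrogen member, 0.56 e.

What about the place of the saddle point on the path? The transition state is central in both members. And where does the step end? The reaction energy in electronic energy between the minima at the two ends of the path at ωB97M-V/def2-TZVP//B3LYP-D3(BJ)/def2-SVP in the gas phase for the hydrogen member, -10.5 kcal/mol, and that for the hydroxy member, -9.8 kcal/mol, are about the same.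

One more look at the barriers. The hydroxy member has a barrier for the hydroxy member of 76.5 kcal/mol in electronic energy above the minimum at the reactant end of the path at B3LYP-D3(BJ)/def2-SVP in the gas phase. The hydrogen member has a barrier for the hydrogen member of 74.9 kcal/mol in electronic energy above the minimum at the reactant end of the path at B3LYP-D3(BJ)/def2-SVP in the gas phase.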